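Everything starts from one drawing: `c1ccc([C:9]#[N+:6][CH2-:8])cc1.COC(=O)OC[C:2]#[CH:7]>>COC(=O)OC[C:2]1=[CH:7][C:9](c2ccccc2)=[N:6][CH2:8]1`. The forecaster pictured a linear three-atom dipole running from C8 through N6 to C9 and adding across the triple bond. The step drawn here, read from left to right, is a 1,3-dipolar cycloaddition of a nitrile ylide to an alkyne. Partner A is `[CH2-:8][N+:6]#[C:9]c1ccccc1`, which bears N6, C8 and C9, and partner B is `[CH:7]#[C:2]COC(=O)OC`, which bears C2 and C7. In partner B the methylene that carries the carbonate stands on C2, and C7 is the terminal alkyne carbon bearing a hydrogen. In partner A, C8 carries two hydrogens and C9 carries the phenyl group. Two new bonds form, C9-C7 and C8-C2. The product as drawn holds a five-membered ring with one nitrogen atom, and its two double bonds are drawn between C2 and C7 and between C9 and N6.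

The forecaster reasoned that the dipole would lie high in energy and would give electrons into the empty orbital of the alkyne. The carbonate was expected to activate the triple bond only mildly because of its remote position. The forecaster argued that the phenyl group on C9 would spread charge in the dipole and temper it slightly. The forecaster concluded that the barrier would be low. The forecaster took C8 for the most nucleophilic end of the dipole and C9 for the more delocalized one, but was probably mistaken about C8, since the nucleophilic end of such a nitrile ylide is usually the nitrile carbon, here C9. The forecaster inferred that C8-C2 would be the shorter forming bond at the transition state and that C9-C7 would be the longer. Since the barrier should be low and the dipole should bend only partway, the transition state should come early.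

For the computed path, what follows is electronic energy at B3LYP-D3(BJ)/def2-TZVP on geometries from B3LYP-D3(BJ)/def2-SVP in the gas phase wherever nothing else is named, with each barrier counted from the separated molecules. The calculation locates a saddle point with a single imaginary frequency of 267i cm-1. Its height appears first as a barrier in electronic energy above the separated molecules at B3LYP-D3(BJ)/def2-SVP in the gas phase that comes to 2.9 kcal/mol. The second figure is a barrier in electronic energy above the separated molecules at B3LYP-D3(BJ)/def2-TZVP//B3LYP-D3(BJ)/def2-SVP in the gas phase that comes to 4.4 kcal/mol. The blind forecast of 12.0 kcal/mol for the barrier in electronic energy above the separated molecules at B3LYP-D3(BJ)/def2-TZVP//B3LYP-D3(BJ)/def2-SVP in the gas phase was 7.6 kcal/mol too high. The full step carries a -90.5 kcal/mol reaction energy in electronic energy between the separate, relaxed molecules of the two sides at B3LYP-D3(BJ)/def2-TZVP//B3LYP-D3(BJ)/def2-SVP in the gas phase.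

Reshaping the two partners has its price: the electronic distortion energy of partner A at B3LYP-D3(BJ)/def2-SVP in the gas phase, 8.4 kcal/mol, is larger than that of partner B, 5.6 kcal/mol. Once distorted, the two partners meet with an electronic interaction energy of -11.0 kcal/mol between the two distorted partners at the transition state at B3LYP-D3(BJ)/def2-SVP in the gas phase.

The geometry of the saddle point comes next, with C9-C7 at 2.41 Å at the transition state. The forecast of 2.50 Å for C9-C7 was 0.09 Å too long, which counts as a hit. The companion bond stands with C8-C2 at 2.61 Å. For this bond, the forecast of 2.25 Å for C8-C2 was 0.36 Å too short. The motion across the saddle point is shared between the two: C9-C7 makes up 36% of the stretching of the two forming bonds in the imaginary mode, while C8-C2 makes up 64% of the stretching of the two forming bonds in the imaginary mode. In the finished ring the optimised structure has C9-C7 at 1.48 Å at the product end of the path and C8-C2 at 1.51 Å.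

For the electronic description, by bond order is meant the Wiberg bond order in the IAO basis, by charge the IAO charge, at B3LYP-D3(BJ)/def2-SVP. Back at the saddle point, the new bonds appear as C9-C7 with a bond order of 0.21 at the transition state and C8-C2 with a bond order of 0.17. Among the bonds already in place stand C7-C2 with a bond order of 2.65 and C8-N6 with a bond order of 1.48. On the phenyl-bearing end of the dipole, the structure starts with a charge of -0.09 e on C9 at the reactant end of the path and arrives at a charge of 0.04 e on C9 at the transition state. Along the path the bonds change in one stage, and along the path C9-C7 and C8-C2 change together. The saddle point has a synchronicity of 0.95 at the transition state. C9-C7 has covered 18% of the way to its product bond order at the transition state, and C8-C2 has covered 17% of the way to its product bond order. On average the two forming bonds stand at 18% of their change in bond order. As for the position of the saddle point on the path, the blind forecast that the transition state would be early holds: this is an early transition state. With the geometries unchanged, a better level, ωB97M-V/def2-TZVP, gives this step a reaction energy of -99.1 kcal/mol.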